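The alcohol `FC(F)[CH2:8][OH:6]` has a difluoromethyl group on C8, and C8 also carries H8 and the hydroxyl oxygen O6, which bears H6. The imine `COC(=O)C[N:9]=[CH2:3]` has an unsubstituted methylene end at C3, double-bonded to N9, and N9 carries a methylene group that leads to a methyl ester. The whole step is written `FC(F)[CH2:8][OH:6].COC(=O)C[N:9]=[CH2:3]>>FC(F)[CH:8]=[O:6].COC(=O)C[NH:9][CH3:3]`. The step drawn here, read from left to right, is an uncatalysed transfer of two hydrogens from an alcohol to an imine. Two bonds form, H8-C3 and H6-N9, and two break, H8-C8 and O6-H6; C8-O6 rises to a double bond and C3-N9 drops to a single bond.

The forecaster reasoned that the difluoromethyl group next to C8 would make H8 a poor hydride and would disfavour the aldehyde product. The forecaster judged that reduction of this terminal imine should be strongly favourable. It concluded that this gain should compensate for the reluctant alcohol and leave the step downhill in electronic energy. The forecaster argued that both hydrogens should bridge between heavy atoms at once and that this should demand distortion. It reasoned that the poor hydride should push the barrier further up.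

For the numbers that now come in, unless something else is named, an energy here is an electronic energy at ωB97M-V/def2-TZVP on geometries from B3LYP-D3(BJ)/def2-SVP in the gas phase and a barrier is counted from the separated molecules. The calculation gives a barrier of 27.9 kcal/mol at ωB97M-V/def2-TZVP//B3LYP-D3(BJ)/def2-SVP in the gas phase, in electronic energy, above the separated molecules. The blind forecast of 34.0 kcal/mol for the barrier in electronic energy above the separated molecules at ωB97M-V/def2-TZVP//B3LYP-D3(BJ)/def2-SVP in the gas phase turned out 6.1 kcal/mol too high.

The kind of energy comes next. Zero-point energy brings a barrier of 26.4 kcal/mol at ωB97M-V/def2-TZVP//B3LYP-D3(BJ)/def2-SVP in the gas phase, in electronic energy with zero-point energy, above the separated molecules. Enthalpy brings a barrier of 25.6 kcal/mol at ωB97M-V/def2-TZVP//B3LYP-D3(BJ)/def2-SVP in the gas phase, in enthalpy, above the separated molecules. The free energy of activation is the difference in Gibbs free energy between the saddle point and the separated molecules at a given temperature and standard state. The harmonic treatment yields a barrier of 39.4 kcal/mol at ωB97M-V/def2-TZVP//B3LYP-D3(BJ)/def2-SVP in the gas phase, in free energy (harmonic, 1 atm), above the separated molecules. Another treatment of the low modes yields a barrier of 40.0 kcal/mol at ωB97M-V/def2-TZVP//B3LYP-D3(BJ)/def2-SVP in the gas phase, in free energy (low modes after Grimme, 1 atm), above the separated molecules. Passing to the other standard state brings a barrier of 37.5 kcal/mol at ωB97M-V/def2-TZVP//B3LYP-D3(BJ)/def2-SVP in the gas phase, in free energy (harmonic, 1 M), above the separated molecules. The same passage with the low-mode treatment brings a barrier of 38.1 kcal/mol at ωB97M-V/def2-TZVP//B3LYP-D3(BJ)/def2-SVP in the gas phase, in free energy (low modes after Grimme, 1 M), above the separated molecules.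

The method is the next thing to vary: level after level on the same structures (the saddle point and the minima on both sides, from B3LYP-D3(BJ)/def2-SVP), the barrier in electronic energy above the separated molecules in the gas phase reads 16.0 kcal/mol at B3LYP-D3(BJ)/def2-SVP, 15.1 kcal/mol at PBE0-D3(BJ)/def2-SVP, 26.3 kcal/mol at ωB97X-D/def2-TZVP and 27.9 kcal/mol at ωB97M-V/def2-TZVP. Taken singly, from B3LYP-D3(BJ)/def2-SVP to PBE0-D3(BJ)/def2-SVP//B3LYP-D3(BJ)/def2-SVP the barrier, counted from the separated molecules, moves by 0.9 kcal/mol: the two values count as about the same; both barriers are in electronic energy in the gas phase. Likewise, from B3LYP-D3(BJ)/def2-SVP to ωB97X-D/def2-TZVP//B3LYP-D3(BJ)/def2-SVP the barrier, counted from the separated molecules, rises by 10.3 kcal/mol; both barriers are in electronic energy in the gas phase.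

The step ends with a reaction energy of 2.2 kcal/mol at ωB97M-V/def2-TZVP//B3LYP-D3(BJ)/def2-SVP in the gas phase, in electronic energy, between the minima at the two ends of the path. Its companion value is a reaction energy of 1.6 kcal/mol at B3LYP-D3(BJ)/def2-SVP in the gas phase, in electronic energy, between the minima at the two ends of the path. The step also has a reaction energy of -2.9 kcal/mol at ωB97M-V/def2-TZVP//B3LYP-D3(BJ)/def2-SVP in the gas phase, in electronic energy, between the separate, relaxed molecules of the two sides. The blind forecast of -5.0 kcal/mol for the reaction energy in electronic energy between the separate, relaxed molecules of the two sides at ωB97M-V/def2-TZVP//B3LYP-D3(BJ)/def2-SVP in the gas phase turned out 2.1 kcal/mol too low.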